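`C[N+:3](=[CH2:1])[N-:5]C(=O)C(F)(F)F.Br[C:2]#[CH:4]`

Take the two bonds that have to be made, C1-C4 and N5-C2, and find their atoms in the reaction as drawn: `C[N+:3](=[CH2:1])[N-:5]C(=O)C(F)(F)F.Br[C:2]#[CH:4]>>C[N:3]1[CH2:1][CH:4]=[C:2](Br)[N:5]1C(=O)C(F)(F)F`. As drawn, from left to right, this step is a 1,3-dipolar cycloaddition of an azomethine imine to an alkyne. What do you have on the left? One molecule, `[CH2:1]=[N+:3](C)[N-:5]C(=O)C(F)(F)F`, is a chain of C1, N3 and N5. C1 is a methylene end, double-bonded to N3; N3 carries a methyl group and the formal positive charge; N5 carries the formal negative charge and a trifluoroacetyl group. The other molecule, `[CH:4]#[C:2]Br`, is an alkyne with bromine on C2 and hydrogen on C4. Which ends meet? The methylene carbon C1 meets the hydrogen-bearing C4, and N5 meets the bromine-bearing C2. And what has to break? As drawn, no bond goes entirely: C1-N3 drops to a single bond, and C4-C2, triple in the alkyne, is a double bond in the product. New in `C[N:3]1[CH2:1][CH:4]=[C:2](Br)[N:5]1C(=O)C(F)(F)F` is a five-membered ring with both formal charges gone: C1 is a ring methylene bonded to C4, and C2 keeps its bromine and bonds to N5. Both barriers are electronic energies in the gas phase, counted from the separated molecules, on geometries from B3LYP-D3(BJ)/def2-SVP. At M06-2X/def2-TZVP this step's barrier is 13.6 kcal/mol, at ωB97M-V/def2-TZVP 12.7 kcal/mol: a move by -0.9 kcal/mol. That move has a median of -0.8 kcal/mol in its class (54 steps computed alike) and runs from -1.3 kcal/mol to -0.4 kcal/mol in eight of ten: this step lies inside that span. What carries over to a next step computed alike is the barrier at M06-2X/def2-TZVP plus the class's median, with an allowance of 0.5 kcal/mol, as an estimate of the barrier at ωB97M-V/def2-TZVP: the sum lay that near in eight of ten or more of the steps counted. Left as it stands, this step's 13.6 kcal/mol at M06-2X/def2-TZVP lies 0.9 kcal/mol from its barrier at ωB97M-V/def2-TZVP; adding the median gives 12.8 kcal/mol and leaves 0.1 kcal/mol: within the allowance. This step belongs to the 54 steps counted.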